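At the reactant end of the path stands one molecule, `C[CH2:9][O:7][CH2:6][CH:2]=[O:4]`, with every bond as drawn. An ethyl group is joined through its methylene carbon C9 to the ether oxygen O7. O7 is joined to the methylene carbon C6, and C6 to the aldehyde carbon C2, which carries the hydrogen H2 and the oxygen O4.

The products are three: carbon monoxide `[O+:4]#[C-:2]`, ethane `C[CH3:9]` and formaldehyde `[O:7]=[CH2:6]`. Reading one side against the other gives the list of changes. C9-H2 forms. C2-H2 breaks, C9-O7 breaks, and C6-C2 breaks. O7-C6 rises to a double bond in the formaldehyde, and C2-O4 rises to a triple bond in the carbon monoxide. The atoms C9, O7, C6, C2 and H2 close a ring of five at the transition state, and O4 stands outside it.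

What remains open is this. Where do the atoms stand at the start of the stretch in which the bonds change, and what is the energy there? How high is the barrier, and where on the path does the transition state lie? Do the two bonds of the chain, C9-O7 and C6-C2, change at one time or in sequence? How do the four bonds look beyond the top?

Two conventions are needed for what comes next: bond orders are Wiberg bond orders in the IAO basis and charges are IAO charges. Further, energies are given in electronic energy at B3LYP-D3(BJ)/def2-SVP in the gas phase, unless something else is named, and a barrier is counted from the minimum at the reactant end of the path.

The thing to look at near the start is the distance from H2 to C9 across the ring, set beside the three bonds of the chain that are to break. In the calculation, at 1% of the stretch of the path in which the bonds change the electronic energy at B3LYP-D3(BJ)/def2-SVP in the gas phase is 45.6 kcal/mol above the minimum at the reactant end of the path, with C9-H2 at 1.95 Å (bond order 0.03), C2-H2 at 1.10 Å (0.88), C9-O7 at 1.82 Å (0.81), C6-C2 at 1.52 Å (0.96).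

Next comes the height of the top. The path itself has a barrier of 70.0 kcal/mol in electronic energy above the minimum at the reactant end of the path at B3LYP-D3(BJ)/def2-SVP in the gas phase. A single-point energy on the same geometries yields a barrier of 77.1 kcal/mol in electronic energy above the minimum at the reactant end of the path at ωB97M-V/def2-TZVP//B3LYP-D3(BJ)/def2-SVP in the gas phase.

Where does this top lie? As computed, the transition state comes at 33% of the stretch of the path in which the bonds change. Counting the bonds themselves, judged by how far the bond changes have come, the transition state is early.

What is the shape of the path, and is there a sequence in the chain? On the shape, the path has a single stage. Of the ether bond and the bond between the two carbon atoms, along the path C9-O7 changes before C6-C2.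

Where along the stretch does each of these two bonds pass its midpoint? For the ether bond, C9-O7 reaches half of its change at 29% of the stretch of the path in which the bonds change. For the other, C6-C2 reaches half of its change at 59% of that stretch.

What is left to see is the far side of the top. The place of H2 between its two carbon atoms is one thing to look at there. The other is how the fragments around O7, C6 and C2 still hang on to one another. On that side, at 73% of the stretch of the path in which the bonds change the electronic energy at B3LYP-D3(BJ)/def2-SVP in the gas phase is 39.7 kcal/mol above the minimum at the reactant end of the path, with C9-H2 at 1.10 Å (bond order 0.88), C2-H2 at 1.84 Å (0.08), C9-O7 at 2.57 Å (0.02), C6-C2 at 1.99 Å (0.31).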